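`CC(=O)[N-:8]/[N+:9](C)=[N:6]/C.CO[CH:3]=[CH2:2]>>CO[C@H:3]1[N:6](C)[N:9](C)[N:8](C(C)=O)[CH2:2]1`

`CC(=O)[N-:8]/[N+:9](C)=[N:6]/C.C[CH:3]=[CH2:2]>>CC(=O)[N:8]1[N:9](C)[N:6](C)[C@H:3](C)[CH2:2]1`

Read from left to right, both reactions drawn here are of one class: each is a 1,3-dipolar cycloaddition of an azimine to an alkene.

What stays the same in both reactions is the azimine, a chain of three nitrogens: N6, N9 and N8. N6 carries a methyl group and is joined to N9 by a double bond. N9 carries the positive charge and a second methyl group. N8 carries the negative charge and an acetyl group. The alkene is built alike in both: C2 is a bare methylene end, double-bonded to C3, and C3 holds one hydrogen and one substituent. Two bonds form, N6-C3 and N8-C2. No bond breaks as drawn; N6-N9 drops to a single bond, and C3-C2 drops to a single bond. The one group that changes sits on C3. The methoxy member has a methoxy group there, and its alkene is methyl vinyl ether. The methyl member has a methyl group there, and its alkene is propene. Either group is attached directly to an atom that takes on a new bond, N6-C3. Each product is neutral and has a five-membered ring of three nitrogens and two carbons. In both, the ring runs N8, N9, N6, C3, C2 and closes back on N8, with the acetyl group on N8.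

The numbers compared are electronic energies in the gas phase; for either member a barrier is the height above the separated molecules; a gap is called only where it is larger than 1.0 kcal/mol; one set of geometries, from B3LYP-D3(BJ)/def2-SVP, serves both levels.

The methoxy member's barrier stands at 8.1 kcal/mol and the methyl member's at 6.0 kcal/mol at B3LYP-D3(BJ)/def2-SVP; between the two lies a gap of 2.1 kcal/mol, the methyl member being the lower.

The methoxy member comes to a barrier of 15.8 kcal/mol at ωB97M-V/def2-TZVP, the methyl member to one of 13.0 kcal/mol: the two lie 2.8 kcal/mol apart, and the methyl member has the lower barrier.

The methoxy member's barrier moves by +7.7 kcal/mol from B3LYP-D3(BJ)/def2-SVP to ωB97M-V/def2-TZVP, the methyl member's by +7.0 kcal/mol; the gap between the two, counted as the methyl member's barrier less the methoxy member's, changes from -2.1 kcal/mol to -2.8 kcal/mol, by 0.7 kcal/mol.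

Among 189 counted pairs that 162 reactions of the class form, the same change of level moves a barrier by 7.7 kcal/mol in the median and a pair's gap by 0.8 kcal/mol, sizes without sign; eight of ten gaps move by 1.4 kcal/mol or less; of the 117 pairs whose gap is called at B3LYP-D3(BJ)/def2-SVP, the order at ωB97M-V/def2-TZVP is the same in 91, the reverse in none and too close to call in 26; this pair is among those counted.

As for a further pair of this class, the estimate of the gap at ωB97M-V/def2-TZVP is the gap at B3LYP-D3(BJ)/def2-SVP, to within 1.4 kcal/mol in eight cases of ten; a single barrier is another matter: its median move, 7.7 kcal/mol, is at least twice the gap's, 0.8 kcal/mol; how true either level is lies outside these numbers.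

This pair's gap moves by 0.7 kcal/mol, within the allowance of 1.4 kcal/mol; the order of the two holds, with the methyl member the lower at B3LYP-D3(BJ)/def2-SVP as at ωB97M-V/def2-TZVP.

How often such an estimate holds was counted on some computed cases of the class; for further cases it may hold less often.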